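At the reactant end of the path every bond is still as drawn on the left of `[BH3-:8][NH3+:1].COc1ccccc1[N:4]=[CH2:9]>>[BH2:8][NH2:1].COc1ccccc1[NH:4][CH3:9]`. As drawn, from left to right, this step is a transfer of two hydrogens from an amine borane to an imine. Reading this the way I read any reaction scheme, I take the two starting materials in turn and then match atoms across the arrow. The amine borane `[BH3-:8][NH3+:1]` carries hydrogens alone: three on boron B8 and three on nitrogen N1, with B8 and N1 joined to each other. As drawn, B8 has a formal minus charge and N1 a formal plus charge. H8 is one of the hydrogens on B8, and H1 is one of the hydrogens on N1. These two are the hydrogens that move.

The imine `[CH2:9]=[N:4]c1ccccc1OC` has a double bond between C9 and N4. C9 is a methylene end, bearing two hydrogens, with N4 as its only other neighbour. N4 bears a benzene ring, and the ring carbon next to the one holding N4 carries a methoxy group. The remaining ring positions hold hydrogens.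

Now across the arrow. H1 starts on N1 and ends on N4, while H8 starts on B8 and ends on C9. Each hydrogen goes to one end of the imine double bond: the one from nitrogen goes to the nitrogen N4, and the one from boron goes to the carbon C9. Two bonds form, H1-N4 and H8-C9, and two break, H1-N1 and B8-H8. C9-N4 drops to a single bond. Each of the four bonds that form or break has one of the two moving hydrogens at one end, and all four belong to the same step.

On the right, `[CH3:9][NH:4]c1ccccc1OC` is an amine. N4 now holds the former H1, C9 and the benzene ring with its methoxy group, and C9 is a methyl carbon carrying the former H8 and its two original hydrogens. The other product, `[BH2:8][NH2:1]`, keeps B8 joined to N1, with two hydrogens left on each and no formal charges as drawn. The ring and the methoxy group come through unchanged.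

Energies are electronic, at B3LYP-D3(BJ)/def2-SVP in the gas phase, counted from the complex of the two partners; how far a bond has come means the share made of its change in Wiberg bond order between the path's two ends. 14.4 kcal/mol up to the saddle point, -29.4 kcal/mol from end to end of the path. The saddle point has H1-N4 at 1.45 Å (bond order 0.31), H8-C9 at 1.44 Å (bond order 0.40), H1-N1 at 1.17 Å (bond order 0.58) and B8-H8 at 1.37 Å (bond order 0.54). The 82 steps of its class, computed alike, have a median of 38% for how far the four forming and breaking bonds have come at the saddle point, and eight of ten lie between 35% and 40%; here it is 36% on the mean: this step lies at the lower edge of that span, within a point of its end. Halved at the median of their reaction energies, -20.6 kcal/mol, these steps show a median of 38% at the saddle points of the more downhill half and of 38% in the other half: within a point of each other: in this class the two halves do not part; this step is of the more downhill half. Three classes computed alike, in the order of their median reaction energies, each with that median and with the median of how far the bonds have come at its saddle points: a 1,3-dipolar cycloaddition of a nitrile ylide to an imine, 35 steps: -56.2 kcal/mol, 26%; this step's class, 82 steps: -20.6 kcal/mol, 38%; a [1,5]-sigmatropic shift of an acyl group around a cyclopentadiene ring, 184 steps: -2.7 kcal/mol, 49%. Within 3 points of the median of this step's class: there lie eight of ten or more of its steps, and so much a next step of the class has to allow for.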